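In `CCC(=O)[C:10]1=[CH:7][CH2:4][S:1](=O)(=O)[CH2:6][CH:5]=[C:9]1C>>CCC(=O)/[C:10]([CH:7]=[CH2:4])=[C:9](\C)[CH:5]=[CH2:6].O=[S:1]=O`, which bonds have to break and form, and what stands on each side of the arrow?

C4-S1 and C6-S1 have to break, and no bond forms between atoms that are unbonded in the reactant. The step drawn here, read from left to right, is a cheletropic loss of sulfur dioxide from a 2,7-dihydrothiepine 1,1-dioxide to a hexa-1,3,5-triene whose middle double bond is cis along the chain. In the triene that forms, the chain runs cis through the middle double bond, so the two other groups on that bond, one of them a methyl group, stand cis to each other; whether the bond is labelled E or Z depends only on the priority ranks of its groups.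

The reactant is a seven-membered ring holding one sulfur atom and six carbon atoms. S1 carries two doubly bonded oxygen atoms and is joined to C4 and C6, two methylene carbons. C4 is bonded to C7, which carries one hydrogen atom, and C7 to C10, which bears the propanoyl group. On the other side, C6 is bonded to C5, which also carries one hydrogen atom, and C5 to C9, which bears the methyl group. C9 and C10 are neighbours, and the ring's two double bonds are C7-C10 and C9-C5.

The product side holds two molecules. One is sulfur dioxide, with S1 bonded to two oxygen atoms and to no carbon. The other is an open chain of six carbon atoms, running from C4 through C7, C10, C9 and C5 to C6. In this chain C4-C7 rises to a double bond, C7-C10 drops to a single bond, C10-C9 rises to a double bond, C9-C5 drops to a single bond, and C5-C6 rises to a double bond. C4 and C6 are its methylene ends.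

All energies are electronic energies in the gas phase; one set of geometries, optimised at B3LYP-D3(BJ)/def2-SVP, serves both levels; by reaction energy is meant the difference between the separate, relaxed molecules of the two sides. This step's reaction energy reads 17.8 kcal/mol at B3LYP-D3(BJ)/def2-SVP and 20.3 kcal/mol at B3LYP-D3(BJ)/def2-TZVP, a shift of +2.5 kcal/mol. Among the 137 steps counted for this class, the shift has a median of +3.2 kcal/mol, eight of ten from +1.7 kcal/mol to +3.9 kcal/mol; this step is among those counted and lies inside that span. Given a further step of the class, the reaction energy at B3LYP-D3(BJ)/def2-TZVP is estimated as the one at B3LYP-D3(BJ)/def2-SVP plus 3.2 kcal/mol, usually to within 1.5 kcal/mol, as far as that span reaches from the median; what the margin covers is the shift's spread among the counted steps, not the error of either level. Worked on this step, 17.8 kcal/mol plus 3.2 kcal/mol makes 21.0 kcal/mol; the value computed at B3LYP-D3(BJ)/def2-TZVP is 20.3 kcal/mol, 0.7 kcal/mol away, inside the margin.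

How often such an estimate holds was counted on some computed cases of the class; for further cases it may hold less often.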